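`COc1ccc([CH:9]=[N+:4]=[N-:7])cc1.C[C:2]#[C:6]Br>>COc1ccc([C@H:9]2[N:4]=[N:7][C:2](C)=[C:6]2Br)cc1`

`COC(=O)[CH:9]=[N+:4]=[N-:7].C[C:2]#[C:6]Br>>COC(=O)[C@H:9]1[N:4]=[N:7][C:2](C)=[C:6]1Br`

The two reactions shown share their class: either one, taken from left to right as drawn, is a 1,3-dipolar cycloaddition of a diazo compound to an alkyne.

One group is changed between the two drawings, the group on C9: an aromatic ring in the 4-methoxyphenyl member, a methyl ester in the methoxycarbonyl member. Each left-hand side holds two separate molecules. One is a diazo compound with the chain C9, N4, N7, where C9 carries one hydrogen and the changed group, N4 carries the formal plus charge and N7 the formal minus charge. The other is the same bromoalkyne in both members, with C2 and C6 joined by a triple bond, a methyl group on C2 and bromine on C6. Each right-hand side holds one molecule, a five-membered ring of C9, N4, N7, C2 and C6, with no formal charges. Two bonds are new in both members: C9-C6 forms and N7-C2 forms. C9-N4 drops to a single bond, and C6-C2 drops to a double bond. The changed group is attached directly to C9 on both sides, on an atom whose bonds change. In the 4-methoxyphenyl member a ring carbon makes that attachment, and the methoxy group stands para to that carbon. In the methoxycarbonyl member the carbonyl carbon makes it, and both oxygens of the group are bonded to that carbon.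

The same structures, those optimised at B3LYP-D3(BJ)/def2-SVP, are used at both levels; which member has the lower, that is the more negative, reaction energy is said only for differences above 1.0 kcal/mol; one definition serves both members: right-hand side less left-hand side, taken between the separate, relaxed molecules of the two sides; neither the kind of energy nor the medium changes: each number is an electronic reaction energy in the gas phase.

At B3LYP/def2-SVP the reaction energy of the 4-methoxyphenyl member is -46.1 kcal/mol and that of the methoxycarbonyl member -41.7 kcal/mol: the 4-methoxyphenyl member is lower in reaction energy by 4.4 kcal/mol.

The 4-methoxyphenyl member has a reaction energy of -54.7 kcal/mol at B3LYP-D3(BJ)/def2-SVP, the methoxycarbonyl member one of -49.3 kcal/mol, so that the 4-methoxyphenyl member lies 5.4 kcal/mol lower.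

The difference, the methoxycarbonyl member's reaction energy less the 4-methoxyphenyl member's, is itself a reaction energy: that of a formal exchange, the methoxycarbonyl member's reaction run forwards and the 4-methoxyphenyl member's run backwards.

As the level changes, the 4-methoxyphenyl member's reaction energy shifts by -8.6 kcal/mol, the methoxycarbonyl member's by -7.6 kcal/mol; that takes the difference from +4.4 kcal/mol to +5.4 kcal/mol: a change of 1.0 kcal/mol.

In this class, where 329 pairs of 315 reactions are counted, by size, reaction energies shift by 6.8 kcal/mol in the median and differences change by 0.7 kcal/mol; eight in ten differences change by no more than 1.7 kcal/mol; a lower member is named at B3LYP/def2-SVP in 241 pairs; at B3LYP-D3(BJ)/def2-SVP that member stays lower in 218, gives way in 5, and the call is too close in 18; this pair was itself counted.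

In the case of one more pair from this class, the difference at B3LYP/def2-SVP serves as the estimate at B3LYP-D3(BJ)/def2-SVP, to within 1.7 kcal/mol eight times out of ten; the lower member stays the lower in 218 of 241 pairs that can be ranked; for a single reaction energy the median shift is 6.8 kcal/mol, two times the difference's 0.7 kcal/mol or more; whether either level is right in itself, these counts do not say.

The rule, applied to this pair, misses by 1.0 kcal/mol, within the 1.7 kcal/mol allowed; at B3LYP/def2-SVP as at B3LYP-D3(BJ)/def2-SVP, the lower reaction energy belongs to the 4-methoxyphenyl member.

How often such an estimate holds was counted on some computed cases of the class; for further cases it may hold less often.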